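Two bonds have to be made in `CC[N+:2](=[CH2:1])[O-:9].FC(F)(F)[C:4]#[N:7]>>CC[N:2]1[CH2:1][N:7]=[C:4](C(F)(F)F)[O:9]1`: C1-N7 and O9-C4. No bond is drawn as breaking. C1-N2 drops to a single bond, and N7-C4, a triple bond on the left, stands as a double bond on the right.

The step drawn here, read from left to right, is a 1,3-dipolar cycloaddition of a nitrone to a nitrile.

The left side can be read atom by atom. In `[CH2:1]=[N+:2]([O-:9])CC` the methylene end C1 is double-bonded to N2, N2 carries the ethyl group and a formal positive charge, and O9, bonded to N2, carries a formal negative charge. In `[N:7]#[C:4]C(F)(F)F` the trifluoromethyl group stands on C4, and C4 is triple-bonded to N7, which has no other neighbour. C1 and O9 are the two ends of the chain C1, N2, O9; C4 and N7 are the two atoms of the cyano group. Each end of the chain has to reach one atom of the cyano group: C1 goes to N7 and O9 goes to C4.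

The right side is `CC[N:2]1[CH2:1][N:7]=[C:4](C(F)(F)F)[O:9]1`, which holds a ring of five atoms. Going round it from N2 one meets C1, N7, C4 and O9, and O9 closes back on N2. The ethyl group stays on N2 and the trifluoromethyl group stays on C4. The drawings leave open where the transition state lies, how far the bond changes have come there, and how high it stands.

Numbers enter now. Unless something else is named, an energy here is an electronic energy at B3LYP-D3(BJ)/def2-SVP in the gas phase, and a barrier is counted from the complex of the two partners. Bond orders are Wiberg bond orders in the IAO basis and charges are IAO charges.

The atoms to look at are C1 and N7, and O9 and C4. In the calculation, at 3% of the stretch of the path in which the bonds change the electronic energy at B3LYP-D3(BJ)/def2-SVP in the gas phase is 2.5 kcal/mol above the complex of the two partners, with C1-N7 at 2.68 Å (bond order 0.06), O9-C4 at 2.27 Å (0.12).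

Where does the transition state lie? The transition state comes at 52% of the stretch of the path in which the bonds change.

How far have the bond changes come there? Judged by how far the bond changes have come at the transition state, 38% on average (under 40% early, over 60% late), the transition state is early; the per cent of the stretch says where it lies on the way, which is another measure.

How high does the saddle point stand? The calculation finds a barrier in electronic energy above the complex of the two partners at B3LYP-D3(BJ)/def2-SVP in the gas phase that comes to 11.3 kcal/mol. Beside it stands a barrier in electronic energy above the complex of the two partners at ωB97M-V/def2-TZVP//B3LYP-D3(BJ)/def2-SVP in the gas phase that comes to 12.5 kcal/mol. The path has a single stage.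

C1, N7, O9 and C4 are again the atoms to look at, now past the saddle point: at 97% of the stretch of the path in which the bonds change the electronic energy at B3LYP-D3(BJ)/def2-SVP in the gas phase is 16.2 kcal/mol below the complex of the two partners, with C1-N7 at 1.56 Å (bond order 0.92), O9-C4 at 1.38 Å (1.02).

At 97% of that stretch the path is not yet at its end: the energy there lies 7.0 kcal/mol above the minimum at the product end of the path. The step as drawn has a -23.2 kcal/mol reaction energy in electronic energy between the minima at the two ends of the path at B3LYP-D3(BJ)/def2-SVP in the gas phase.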